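Notes for later, one step, starting at the reactant end of the path, where every bond still stands as drawn: `NO[C:4](=O)[CH2:8][C:2](=[O:6])[NH2:1]`. Reading along the chain: a terminal amino nitrogen on an oxygen, that oxygen on the carbonyl carbon C4, C4 on the methylene carbon C8, C8 on the second carbonyl carbon C2, and C2 carrying O6 and the amide nitrogen N1. Two carbonyl groups flank one methylene group. N1 is bonded to C2 and has no bond to C4 here.

The step as drawn: `NO[C:4](=O)[CH2:8][C:2](=[O:6])[NH2:1]>>[O:6]=[C:2]=[CH2:8].NO[C:4](=O)[NH2:1]`.

Going through the labels: one bond forms and two break. C4-N1 forms, giving the amide nitrogen a new carbon partner. C8-C4 breaks, and C2-N1 breaks. The one molecule is cut into two. C8 and C2 stay joined, and C8-C2 rises to a double bond, which gives the ketene `[CH2:8]=[C:2]=[O:6]` with its methylene end. C2-O6 is drawn double on both sides. The other molecule, `NO[C:4]([NH2:1])=O`, holds C4 with its carbonyl oxygen, the aminooxy group it had from the start, and N1 as an amino group. No hydrogen changes its partner as drawn. At the transition state C4, C8, C2 and N1 form a four-membered ring, and O6 stands outside it.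

Open points for the walk along the path. How high is the barrier? Where does the transition state lie? Do C4-N1, C8-C4 and C2-N1 change together or one after the other?

Conventions for everything below: barriers are counted from the minimum at the reactant end of the path; unless something else is named they are given in electronic energy, in the gas phase, at B3LYP-D3(BJ)/def2-SVP. Also, the bond orders are of Wiberg's kind, in the IAO basis.

The things to watch are the distance between N1 and C4 and the two bonds that have to break.

26% into the stretch of the path in which the bonds change, the electronic energy at B3LYP-D3(BJ)/def2-SVP in the gas phase stands at 53.8 kcal/mol above the minimum at the reactant end of the path; C4-N1 is 1.87 Å long (bond order 0.34), C8-C4 is 1.60 Å long (0.88), C2-N1 is 1.47 Å long (0.93).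

Next stop is the saddle point itself. The transition state lies at 52% of the stretch of the path in which the bonds change, and judged by how far the bond changes have come, the transition state is central. The climb to the saddle point is a barrier of 71.3 kcal/mol in electronic energy above the minimum at the reactant end of the path at B3LYP-D3(BJ)/def2-SVP in the gas phase, and beside it stands a barrier of 72.1 kcal/mol in electronic energy above the minimum at the reactant end of the path at ωB97M-V/def2-TZVP//B3LYP-D3(BJ)/def2-SVP in the gas phase.

How do the three bond changes line up along the stretch? C4-N1 is half changed at 41% of the stretch of the path in which the bonds change, C8-C4 is half changed at 51% of that stretch, and C2-N1 is half changed at 59% of that stretch.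

Does an intermediate interrupt the way across? The path runs in one stage.

The next place to look is the close of the stretch, with the same three bonds in view.

100% into the stretch of the path in which the bonds change, the electronic energy at B3LYP-D3(BJ)/def2-SVP in the gas phase stands at 38.4 kcal/mol above the minimum at the reactant end of the path; C4-N1 is 1.37 Å long (bond order 1.13), C8-C4 is 2.75 Å long (0.01), C2-N1 is 2.30 Å long (0.11).

At 100% of that stretch the path is not yet at its end: the energy there lies 9.9 kcal/mol above the minimum at the product end of the path.

The step as a whole has a reaction energy of 28.5 kcal/mol in electronic energy between the minima at the two ends of the path at B3LYP-D3(BJ)/def2-SVP in the gas phase.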